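Take the step `C[O:7][C@H:6](C)[CH2:2]C>>C[O+:7]=[C-:6]C.C[CH3:2]`, in which a methyl sec-butyl ether gives up ethane. How high is the barrier above the reactant, and what is the reaction energy? Answer in the following convention. Bond orders (Wiberg, IAO basis) and IAO charges are ours, at B3LYP-D3(BJ)/def2-SVP on the geometries of the data set of Grambow, Pattanaik and Green, as is any energy named at that level. The saddle point and the energies at B97-D3/def2-mSVP are that set's own: electronic energies in the gas phase, each side as the set optimised it, the molecules of a side together as one complex. The set checked that the motion of the imaginary mode fits the bonds that change, and it reports no path followed down from the saddle point.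

Read the drawn structures. In the reactant `C[CH2:2][C@@H:6](C)[O:7]C`, C6 carries the methoxy oxygen O7, a methyl group, the hydrogen H6 and the ethyl carbon C2. In the products, C2 and H6 are bonded to each other in ethane, `C[CH3:2]`, and C6 keeps only O7 and its methyl group, drawn as `C[C-:6]=[O+:7]C` with formal charges on C6 and O7. So C2-C6 breaks, C6-H6 breaks and C2-H6 forms. The three reacting atoms C2, H6 and C6 make a ring of three atoms at the transition state.

What does that ring look like? The optimised saddle point has 1.50 Å for C2-H6 and 1.20 Å for C6-H6 and 2.40 Å for C2-C6 at the transition state. For reference, the ether shows C2-C6 measuring 1.53 Å in the reactant and C6-H6 measuring 1.11 Å.

How far has each bond changed there? By bond order, C2-C6 has made 47% of its change in bond order at the transition state, while C6-H6 has made 29% of its change in bond order, and C2-H6 has made 29% of its change in bond order. Where does that place the saddle point between the two sides? In the calculation, this is an early transition state.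

What does O7 do for C6? The computed structure has a bond order of 1.17 for C6-O7 at the transition state.

How high is the climb? The calculation gives a barrier above the reactant that comes to 75.2 kcal/mol. What does the product side cost? It comes with a reaction energy of 57.3 kcal/mol. The way back to the ether has a reverse barrier above the products' complex that comes to 17.9 kcal/mol.

In short: a barrier of 75.2 kcal/mol above the reactant at B97-D3/def2-mSVP; a reaction energy of 57.3 kcal/mol at B97-D3/def2-mSVP.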